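`CC(C)(C)O/[CH:9]=[CH:5]/[CH2:7][B:1](Cl)Cl`

A: Start with what sits where. C7 is a methylene carbon that carries B1, and B1 carries two chlorines. C9 carries the tert-butoxy group through its oxygen, and C5 is joined to C7 by a single bond and to C9 by a double bond. As drawn, the step is `CC(C)(C)O/[CH:9]=[CH:5]/[CH2:7][B:1](Cl)Cl>>CC(C)(C)O[C@H:9]([CH:5]=[CH2:7])[B:1](Cl)Cl`.

B: Which bonds change?

A: B1-C9 forms and B1-C7 breaks. C5-C9 drops to a single bond, and C7-C5 rises to a double bond. As drawn, from left to right, this step is a 1,3-borotropic shift of an allylboron compound.

B: What would one expect from those structures alone?

A: The forecaster reasoned that no charge separation would develop. It expected one concerted event with a single transition state and no intermediate.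

B: And the sequence at boron?

A: The forecaster argued, mistakenly, that the tert-butoxy group would make C9 the most nucleophilic carbon toward the incoming boron; in an enol ether the nucleophilic carbon is the far one, here C5. It expected the new bond to C9 to develop before the old bond to C7 let go.

B: Where would the transition state sit?

A: The forecaster judged that it should lie roughly midway, since the carbon skeleton would move little.

B: And its height?

A: The forecaster reasoned that the two chlorines would make B1 eager to engage the double bond. It expected the oxygen at C9 to help as well, and both effects should lower the barrier.

B: Now the calculation. On what footing does it stand?

A: Unless something else is named, barriers are counted from the minimum at the reactant end of the path and given in electronic energy, in the gas phase, at B3LYP-D3(BJ)/def2-SVP. The bond orders are of Wiberg's kind, in the IAO basis.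

B: Which atoms should we watch?

A: Watch B1, C9 and C7: 49% into the stretch of the path in which the bonds change, the electronic energy at B3LYP-D3(BJ)/def2-SVP in the gas phase stands at 20.2 kcal/mol above the minimum at the reactant end of the path; B1-C9 is 1.97 Å long (bond order 0.39), B1-C7 is 1.67 Å long (0.79).

B: Where does the transition state lie?

A: 66% of the stretch of the path in which the bonds change lies before the transition state. The blind forecast that the transition state would be central does not hold: at the transition state the two forming and breaking bonds stand, on average, at 61% of their change in bond order; under 40% counts as early and over 60% as late, so it is late; the per cent of the stretch measures something else, the place on the way.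

B: How high does it stand?

A: The calculation gives a 24.2 kcal/mol barrier above the minimum at the reactant end of the path, in electronic energy at ωB97M-V/def2-TZVP//B3LYP-D3(BJ)/def2-SVP in the gas phase. Next to it stands a 26.9 kcal/mol barrier above the minimum at the reactant end of the path, in electronic energy at B3LYP-D3(BJ)/def2-SVP in the gas phase. The blind forecast of 13.0 kcal/mol for the barrier in electronic energy above the minimum at the reactant end of the path at B3LYP-D3(BJ)/def2-SVP in the gas phase turned out 13.9 kcal/mol too low.

B: Do the two bonds at boron change together or one after the other?

A: The blind forecast that B1-C9 would change before B1-C7 along the path has the numbers leaning its way: they put B1-C9 ahead, though not by enough on every measure for a firm call. As for the shape of the path, the forecast that the path would run in one stage holds: along the path the bonds change in one stage.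

B: And beyond the transition state?

A: Take B1-C7 once more: 98% into the stretch of the path in which the bonds change, the electronic energy at B3LYP-D3(BJ)/def2-SVP in the gas phase stands at 16.6 kcal/mol above the minimum at the reactant end of the path; B1-C9 is 1.58 Å long (bond order 0.92), B1-C7 is 2.57 Å long (0.12). The path goes on beyond the point at 98% of that stretch: the energy there is still 8.1 kcal/mol above the minimum at the product end of the path. The calculation finds a reaction energy of 8.5 kcal/mol between the minima at the two ends of the path, in electronic energy at B3LYP-D3(BJ)/def2-SVP in the gas phase.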